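`COc1ccccc1[N+:1]([BH-:9](C)C)=[CH2:8]`

The bonds to make and break are H9-C8 and B9-H9 in `COc1ccccc1[N+:1]([BH-:9](C)C)=[CH2:8]>>COc1ccccc1[N:1]([B:9](C)C)[CH3:8]`. The step drawn here, read from left to right, is a hydride shift from boron to carbon in the Lewis adduct of a borane and an imine. The step starts from the Lewis adduct of the borane and the imine, and the B-N bond stays; the saddle point and the path are computed here for that adduct alone, in the gas phase. In the reactant `[CH2:8]=[N+:1]([BH-:9](C)C)c1ccccc1OC`, N1 bears three groups: an aryl ring, the boron B9 and the methylene carbon C8, to which it is drawn with a double bond. N1 carries the formal positive charge and B9 the formal negative charge. B9 has four bonds: one to N1, two to its methyl groups and one to H9, the only hydrogen on boron. C8 is a methylene end with two hydrogens of its own. The aryl ring is a benzene ring of six carbons, with a methoxy group on the ring carbon next to the one bonded to N1. In the step, the new H9-C8 bond forms, B9-H9 breaks, and C8-N1 drops to a single bond. In the product `COc1ccccc1[N:1]([CH3:8])[B:9](C)C`, C8 is a methyl group on N1, B9 bears three groups, N1 and two methyls, and both formal charges are gone. Both barriers are electronic energies in the gas phase, counted from the reactant at its lowest located minimum, on geometries from B3LYP-D3(BJ)/def2-SVP. -0.4 kcal/mol: by so much this step's barrier moves from B3LYP/def2-SVP, 26.2 kcal/mol, to B3LYP-D3(BJ)/def2-SVP, 25.8 kcal/mol. The moves of 108 steps computed alike in its class have the median 0.0 kcal/mol; the middle eight tenths reach from -0.5 kcal/mol to +0.6 kcal/mol: this step lies inside that span. The class's median move, 0.0 kcal/mol, is slight, and the allowance is what counts; on a next step computed alike the B3LYP/def2-SVP barrier and the class's median together estimate the barrier that B3LYP-D3(BJ)/def2-SVP would give, allowance 0.6 kcal/mol: for eight of ten or more of the counted steps the allowance was enough. With no median added, this step's two barriers, 26.2 kcal/mol and 25.8 kcal/mol, are 0.4 kcal/mol apart; the class's median added gives a sum of 26.2 kcal/mol, 0.4 kcal/mol away: within the allowance. This step belongs to the 108 steps counted.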